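`O=[C:4]=[CH:7]Br.CC(C)(C)C[CH:9]=[O:3]`

C7 carries the bromine and one hydrogen, and C4 next to it holds just its double bond to C7 and its double bond to its own oxygen: that is `O=[C:4]=[CH:7]Br`, a bromoketene. On the other side, `CC(C)(C)C[CH:9]=[O:3]` is an aldehyde: C9 is double-bonded to O3 and holds a hydrogen and a methylene group, and that methylene carries a tert-butyl group. The product `CC(C)(C)C[C@H:9]1[O:3][C:4](=O)[C@@H:7]1Br` joins the two in a four-membered lactone ring made of C9, C7, C4 and O3, with the bromine still on C7 and the carbonyl oxygen still on C4. Two bonds form, C7-C9 and C4-O3. C7-C4 drops to a single bond, and C9-O3 drops to a single bond.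

The saddle point of this step and the minima on both sides were optimised at B3LYP-D3(BJ)/def2-SVP in the gas phase; every other level here is a single point on those same geometries. What does going to another level do to the barrier of this one step, and by how much? How high is the barrier at each level? And how far does the reaction energy differ from level to level? For the notes that come, energies are given in electronic energy at B3LYP-D3(BJ)/def2-SVP in the gas phase, unless something else is named, and a barrier is counted from the separated molecules.

Start with the dispersion term, a part of the geometry's own level. In the calculation, at B3LYP-D3(BJ)/def2-SVP, in electronic energy, the D3(BJ) dispersion term lowers the barrier, counted from the separated molecules, by 4.5 kcal/mol. The next two levels share a functional and differ in basis set. For the first, going from B3LYP-D3(BJ)/def2-SVP to M06-2X/6-31G(d)//B3LYP-D3(BJ)/def2-SVP, in electronic energy in the gas phase, raises the barrier, counted from the separated molecules, by 2.9 kcal/mol. For the second, going from B3LYP-D3(BJ)/def2-SVP to M06-2X/def2-TZVP//B3LYP-D3(BJ)/def2-SVP, in electronic energy in the gas phase, raises the barrier, counted from the separated molecules, by 5.7 kcal/mol. Two levels remain, each with a functional of its own and the basis set of the geometry's own level. For the first of these, going from B3LYP-D3(BJ)/def2-SVP to PBE0-D3(BJ)/def2-SVP//B3LYP-D3(BJ)/def2-SVP, in electronic energy in the gas phase, lowers the barrier, counted from the separated molecules, by 2.3 kcal/mol. For the last, going from B3LYP-D3(BJ)/def2-SVP to ωB97X-D/def2-SVP//B3LYP-D3(BJ)/def2-SVP, in electronic energy in the gas phase, raises the barrier, counted from the separated molecules, by 3.8 kcal/mol.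

With the shifts written down, the barriers themselves come in the same order, starting from the geometry's own level. Keeping the structures of the saddle point and of the minima on both sides as B3LYP-D3(BJ)/def2-SVP gave them, the barrier in electronic energy above the separated molecules in the gas phase is 12.4 kcal/mol at B3LYP-D3(BJ)/def2-SVP, 16.9 kcal/mol at B3LYP/def2-SVP, 15.3 kcal/mol at M06-2X/6-31G(d), 18.1 kcal/mol at M06-2X/def2-TZVP, 10.1 kcal/mol at PBE0-D3(BJ)/def2-SVP and 16.2 kcal/mol at ωB97X-D/def2-SVP.

Now the reaction energies, in that same order, for the closure of the ring. The geometry's own level comes to a reaction energy of -37.5 kcal/mol in electronic energy between the separate, relaxed molecules of the two sides at B3LYP-D3(BJ)/def2-SVP in the gas phase. Its counterpart with the dispersion term taken out has a reaction energy of -31.3 kcal/mol in electronic energy between the separate, relaxed molecules of the two sides at B3LYP/def2-SVP//B3LYP-D3(BJ)/def2-SVP in the gas phase. The first of the pair that shares a functional gives a reaction energy of -42.0 kcal/mol in electronic energy between the separate, relaxed molecules of the two sides at M06-2X/6-31G(d)//B3LYP-D3(BJ)/def2-SVP in the gas phase. The second of that pair gives a reaction energy of -36.4 kcal/mol in electronic energy between the separate, relaxed molecules of the two sides at M06-2X/def2-TZVP//B3LYP-D3(BJ)/def2-SVP in the gas phase. The next level has a reaction energy of -45.4 kcal/mol in electronic energy between the separate, relaxed molecules of the two sides at PBE0-D3(BJ)/def2-SVP//B3LYP-D3(BJ)/def2-SVP in the gas phase. Finally, the list closes with a reaction energy of -42.4 kcal/mol in electronic energy between the separate, relaxed molecules of the two sides at ωB97X-D/def2-SVP//B3LYP-D3(BJ)/def2-SVP in the gas phase.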